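`[H]/N=C(\C)[N:1](C)[O:4][CH3:5]`

C5-N1 forms and C5-O4 breaks in the step drawn as `[H]/N=C(\C)[N:1](C)[O:4][CH3:5]>>[H]/N=C(\C)[N+:1](C)([O-:4])[CH3:5]`. In this step a carbon-nitrogen bond forms and a carbon-oxygen bond breaks; the steps of its class, steps that start from one molecule, taken from two public data sets and computed anew, all share this pattern of bonds between the same elements. In the steps of one class the same bonds change and the same ones share an atom; the members have at most 10 non-hydrogen atoms.

The reactant is an open-chain molecule with no ring and no formal charge. Its central carbon bears a methyl group, a double bond to a nitrogen that carries one hydrogen, and a single bond to N1. N1 has three single bonds: to that central carbon, to a methyl group, and to O4. O4 has two single bonds, to N1 and to C5. O4 and C5 make up a methoxy group on N1, with C5 as its methyl carbon. The group that changes its partner is the methyl group at C5. In the product, N1 bears four single bonds, two of them to methyl groups, and a formal positive charge. O4, now bound to N1 alone, bears a formal negative charge.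

Electronic energies in the gas phase, barriers from the minimum at the reactant end of the path; both levels on geometries from B3LYP-D3(BJ)/def2-SVP. Between B3LYP/def2-SVP and B3LYP-D3(BJ)/def2-SVP this step's barrier moves by -1.0 kcal/mol: from 77.7 kcal/mol to 76.7 kcal/mol. In its class, 120 steps computed alike, the same change comes to -0.8 kcal/mol in the median and to between -1.8 kcal/mol and -0.2 kcal/mol in eight of ten: this step lies inside that span. A median move of -0.8 kcal/mol is less than the scatter around it: the allowance counts for more than the median; the barrier at B3LYP-D3(BJ)/def2-SVP of a next step computed alike is estimated by its barrier at B3LYP/def2-SVP with the class's median added, give or take 1.0 kcal/mol: of the steps counted, eight of ten or more bear that out. With nothing added this step's barrier at B3LYP/def2-SVP lies 1.0 kcal/mol from the one at B3LYP-D3(BJ)/def2-SVP; the class's median brings it to 76.9 kcal/mol, which is 0.2 kcal/mol off: within the allowance. This step is one of the 120 steps counted.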